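Student: What has to change to get from one side to the other in `C=[CH:9][O:6][CH:7](C)[O:2]C>>C[CH:7]=[O:6].C=[CH:9][O:2]C`, and how high is the barrier for it?

Tutor: C9-O2 has to form, and C9-O6 and C7-O2 have to break. Its class: steps of two public data sets, computed anew, in which bonds between the same elements form, break and change their order in the same pattern.

Take the reactant atom by atom. It is a neutral, open-chain molecule with no ring and no formal charge. At one end stands a vinyl group: an unlabelled terminal methylene carbon is joined by a carbon-carbon double bond to C9, and C9 carries one hydrogen. C9 is bonded to O6, and O6 links it to C7. C7 is an acetal carbon: it bears one hydrogen, a methyl group, O6 and O2. O2 carries a methyl group of its own, and this makes up a methoxy group on C7. Each of the two oxygens is thus bonded to two carbons, and C7 holds both of them.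

Now the changes. C7-O2 breaks, and the methoxy group leaves C7. C9-O2 forms, and C9-O6 breaks, with the methoxy group taking the place of O6 on C9. C7-O6 rises to a double bond. No bond to hydrogen is among the changes, and the carbon-carbon double bond at C9 stands on both sides as drawn. The reacting atoms are C9, O6, C7 and O2, and at the saddle point they form a ring of four atoms.

Two molecules come out. C7 now bears O6 as a carbonyl oxygen, which gives acetaldehyde, and C9 now bears O2, which gives methyl vinyl ether.

On geometries from B3LYP-D3(BJ)/def2-SVP throughout: electronic energies in the gas phase, with barriers from the minimum at the reactant end of the path. The barrier of this step: 71.4 kcal/mol at M06-2X/def2-TZVP; 68.4 kcal/mol at ωB97M-V/def2-TZVP; the move, -3.0 kcal/mol. Its class, 112 steps computed alike, has a median of -3.6 kcal/mol for that change, with eight of ten from -5.0 kcal/mol to -2.8 kcal/mol: this step lies inside that span. What to allow for on a next step of this class computed alike: 1.4 kcal/mol around the barrier at M06-2X/def2-TZVP with the class's median added, as in eight of ten or more of these steps. For this step the sum is 67.8 kcal/mol and the barrier at ωB97M-V/def2-TZVP 68.4 kcal/mol: 0.6 kcal/mol apart, within the allowance; without the median added the miss is 3.0 kcal/mol; this step is one of the 112 steps counted.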